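When people quote the barrier for this step, which number do they mean, and how many numbers can it be?

Let us start with the drawing and leave the energies for later. The step in question is `COC(OC)[C:3](C)(C)[C:2](=[O:7])[N-:6][Cl:5]>>COC(OC)[C:3](C)(C)[N:6]=[C:2]=[O:7].[Cl-:5]`. The anion carries its formal negative charge on N6, and N6 has two neighbours: Cl5 and the carbonyl carbon C2. C2 is double-bonded to O7 and single-bonded to C3. C3 is a quaternary carbon: it bears two methyl groups and a carbon with two methoxy groups, and that carbon appears unchanged on both sides.

Now compare the two sides. C3-N6 forms, C3-C2 breaks and N6-Cl5 breaks. C3 leaves C2 and joins N6, and Cl5 departs as an anion. C2-N6 rises to a double bond. As drawn, from left to right, this step is a Hofmann rearrangement of an N-haloamide anion to an isocyanate and a halide ion.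

All of that comes from the structures alone. What they leave open concerns energy. How high is the saddle point between the two sides? How does that height respond when the level of theory changes and the geometries stay? What does the medium do to it? And where does the step end?

Every quoted barrier belongs to a convention, so let us name one. The setting, unless another is named: electronic energy, ωB97M-V/def2-TZVP//B3LYP-D3(BJ)/ma-def2-SVP (with p functions on hydrogen), a conductor-like polarizable continuum model of water, with a barrier measured from the reactant at its lowest located minimum; the geometries were optimised in that medium too.

On those terms the step has a barrier of 23.2 kcal/mol at ωB97M-V/def2-TZVP//B3LYP-D3(BJ)/ma-def2-SVP (with p functions on hydrogen) in a conductor-like polarizable continuum model of water, in electronic energy, above the reactant at its lowest located minimum.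

That is one quotable number for this saddle point, and others stand beside it. Keep the optimised structures and swap only the method for the energy. In the calculation, with the saddle point and the minima on both sides kept as optimised at B3LYP-D3(BJ)/ma-def2-SVP (with p functions on hydrogen), the barrier in electronic energy above the reactant at its lowest located minimum in a conductor-like polarizable continuum model of water comes to 15.2 kcal/mol at B3LYP-D3(BJ)/ma-def2-SVP (with p functions on hydrogen), 16.6 kcal/mol at B3LYP-D3(BJ)/def2-TZVP, 20.8 kcal/mol at PBE0-D3(BJ)/def2-TZVP, 22.3 kcal/mol at ωB97X-D/def2-TZVP and 23.2 kcal/mol at ωB97M-V/def2-TZVP.

Now the medium, compared on fixed geometries. Going from the gas phase to a conductor-like polarizable continuum model of dichloromethane at B3LYP-D3(BJ)/ma-def2-SVP (with p functions on hydrogen), both on the geometries optimised in a conductor-like polarizable continuum model of water, in electronic energy, lowers the barrier, counted from the reactant at its lowest located minimum, by 3.0 kcal/mol. Taking the next medium, going from the gas phase to a conductor-like polarizable continuum model of acetonitrile at B3LYP-D3(BJ)/ma-def2-SVP (with p functions on hydrogen), both on the geometries optimised in a conductor-like polarizable continuum model of water, in electronic energy, lowers the barrier, counted from the reactant at its lowest located minimum, by 3.5 kcal/mol. For the third case, going from the gas phase to a conductor-like polarizable continuum model of water at B3LYP-D3(BJ)/ma-def2-SVP (with p functions on hydrogen), both on the geometries optimised in a conductor-like polarizable continuum model of water, in electronic energy, lowers the barrier, counted from the reactant at its lowest located minimum, by 3.6 kcal/mol.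

That leaves the end of the path. The step closes with a reaction energy of -50.4 kcal/mol at B3LYP-D3(BJ)/ma-def2-SVP (with p functions on hydrogen) in a conductor-like polarizable continuum model of water, in electronic energy, between the minima at the two ends of the path. It also carries a reaction energy of -43.6 kcal/mol at ωB97M-V/def2-TZVP//B3LYP-D3(BJ)/ma-def2-SVP (with p functions on hydrogen) in a conductor-like polarizable continuum model of water, in electronic energy, between the minima at the two ends of the path.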